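Note to self: groups on the reacting atoms first, read straight off the drawing: `C[BH-:9](C)[O+:2]=[CH2:6]>>C[B:9](C)[O:2][CH3:6]`. On the left, B9 carries two methyl groups and H9, and its fourth bond goes to O2. O2 has two neighbours, B9 and C6. C6 is a bare methylene end: two hydrogens plus the double bond to O2, with no other carbon attached. As drawn, from left to right, this step is a hydride shift from boron to carbon in the Lewis adduct of a borane and a carbonyl compound.

The reactant is one molecule, with boron and oxygen already joined. It carries two formal charges, minus on B9 and plus on O2, and is neutral overall. Boron has four bonds on the left, and the minus charge records that; oxygen has three bonds, and the plus charge records that. The reacting atoms make a short chain, B9 to O2 to C6, with H9 attached at the boron end. Neither species has a ring as drawn, and nothing enters or leaves: the atoms on the left are the atoms on the right.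

Now the changes as drawn. H9-C6 forms and B9-H9 breaks, so H9 passes from boron to carbon. That is one bond formed and one broken. C6-O2 drops to a single bond. B9-O2 is drawn as a single line on both sides, and the two methyl groups on boron stay attached throughout.

In the product, `[CH3:6][O:2][B:9](C)C`, C6 now bears three hydrogens, the former H9 among them, and is a methyl group on O2. B9 now bears three substituents, the two methyl groups and O2. O2 has two single bonds, and both formal charges are gone.

Geometries from B3LYP-D3(BJ)/def2-SVP; on them electronic energies in the gas phase, barriers from the reactant at its lowest located minimum. Between B3LYP-D3(BJ)/def2-SVP and B3LYP-D3(BJ)/def2-TZVP this step's barrier moves by -1.1 kcal/mol: from 11.2 kcal/mol to 10.1 kcal/mol. Among the 120 steps of its class computed alike the median move is -0.8 kcal/mol; between -1.4 kcal/mol and -0.3 kcal/mol lie eight of ten: this step lies inside that span. For a next step of this class computed alike: add the class's median to the barrier at B3LYP-D3(BJ)/def2-SVP and allow for 0.6 kcal/mol: in eight of ten or more of these steps the sum lay that near the barrier at B3LYP-D3(BJ)/def2-TZVP. This step's own sum, 10.4 kcal/mol, misses its barrier at B3LYP-D3(BJ)/def2-TZVP by 0.3 kcal/mol: within the allowance; without the median added the miss is 1.1 kcal/mol; this step is one of the 120 steps counted.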